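`CC(C)(C)[S@@:9](=[O:8])[S:4][CH2:1]c1ccccc1`

H1-O8 has to be made, and H1-C1 and S4-S9 have to be broken, on the reaction as drawn: `CC(C)(C)[S@@:9](=[O:8])[S:4][CH2:1]c1ccccc1>>CC(C)(C)[S:9][OH:8].c1ccc([CH:1]=[S:4])cc1`. The step drawn here, read from left to right, is a syn elimination of a thiosulfinate over five centres, giving a thiocarbonyl compound and a sulfenic acid. The left side holds one molecule, the thiosulfinate. Its S9 carries a tert-butyl group, a double bond to O8 and a single bond to S4, and the drawing fixes the configuration at S9. S4 links S9 to C1. C1 is a benzylic methylene carbon: it bears a phenyl ring and two hydrogens, and H1 is the one of these that moves. The right side holds two separate molecules. One is the sulfenic acid `CC(C)(C)[S:9][OH:8]`, where S9-O8 drops to a single bond and O8 stands between S9 and H1. S9 now has two neighbours, the tert-butyl carbon and O8, and no configuration is drawn there. The other is thiobenzaldehyde, `[S:4]=[CH:1]c1ccccc1`, where C1-S4 rises to a double bond. S4 ends with C1 as its only neighbour, and C1 ends with the phenyl ring, S4 and one hydrogen. All energies are electronic energies in the gas phase; both levels are run on one set of geometries, from B3LYP-D3(BJ)/def2-SVP; by reaction energy is meant the difference between the separate, relaxed molecules of the two sides. For this step the calculation gives a reaction energy of 4.9 kcal/mol at B3LYP/def2-SVP and of 13.6 kcal/mol at B3LYP-D3(BJ)/def2-SVP; the shift is +8.7 kcal/mol. Within the class, over 96 counted steps, the same change of level shifts the reaction energy by +7.7 kcal/mol in the median, by +6.2 kcal/mol to +8.9 kcal/mol in eight of ten; this step, one of those counted, lies inside that span. On a further step of the class, the estimate of the reaction energy at B3LYP-D3(BJ)/def2-SVP is the value at B3LYP/def2-SVP plus 7.7 kcal/mol, allowing 1.5 kcal/mol, as far as that span reaches from the median; the margin tells how well the one level can stand in for the other in this class, not how accurate either is. Applied to this step, the rule turns 4.9 kcal/mol into 12.6 kcal/mol (plus 7.7 kcal/mol); at B3LYP-D3(BJ)/def2-SVP the calculation gives 13.6 kcal/mol, a gap of 1.0 kcal/mol, inside the margin; taken over unchanged, the value at B3LYP/def2-SVP would lie 8.7 kcal/mol from the one at B3LYP-D3(BJ)/def2-SVP.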